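Let us put the two reactants on the board side by side. The hydrogen member is `C[CH2:7][CH:8](N)[CH:9]=O` and the methyl member is `C[CH:7](C)[CH:8](N)[CH:9]=O`. In each of them C8 carries the amino group and is bonded to the aldehyde carbon C9 on one side and to C7 on the other. C7 holds H7, the hydrogen that ends up on C9. Between reactant and products, C9-H7 forms, C7-H7 breaks and C8-C9 breaks, while C8-C7 rises to a double bond. What comes out is an enamine plus `[CH2:9]=O`. The reacting atoms C7, H7, C9 and C8 make a ring of four atoms at the saddle point.

The one change sits directly on C7, an atom that gives up a bond: one of its hydrogens in the first reactant is a methyl group in the second. We write the full reactions as `C[CH2:7][CH:8](N)[CH:9]=O>>C/[CH:7]=[CH:8]\N.O=[CH2:9]` and `C[CH:7](C)[CH:8](N)[CH:9]=O>>C[C:7](C)=[CH:8]N.O=[CH2:9]`.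

What would one say from the drawings alone? The forecaster reasoned that a tertiary bond from C7 to H7 should be weaker than a secondary one. It reasoned that positive character near the shifting hydrogen would be tolerated better on a more alkylated C7. The forecaster argued that the growing double bond should profit from one more alkyl group. It expected the added group near the ring to take a little of that gain back. The forecaster expected the methyl member to have the lower barrier, by a small gap.

Before any energy goes on the board, our convention: energies are given in electronic energy at B3LYP-D3/TZVP in the gas phase, unless something else is named, and a barrier is counted from the reactant as the data set optimised it on its own. The energies are the RGD1 data set's own, at B3LYP-D3/TZVP; the set assigned each saddle point to its reaction with a trained classifier and reports no path followed from any of them at a DFT level; bond orders and charges are ours, at B3LYP-D3(BJ)/def2-SVP on the data set's geometries. On which member comes out below, the blind forecast that the methyl member would have the lower barrier holds: the barrier in electronic energy at B3LYP-D3/TZVP in the gas phase (above the reactant as the data set optimised it on its own) for the methyl member, 65.3 kcal/mol, is lower than that for the hydrogen member, 70.3 kcal/mol. As for the size of the difference, the blind forecast of 2.0 kcal/mol for the gap by which the methyl member would lie below the other, both barriers taken in electronic energy at B3LYP-D3/TZVP in the gas phase (above the reactant as the data set optimised it on its own), came out 3.0 kcal/mol too small. Stated directly from one member to the other, the barrier in electronic energy at B3LYP-D3/TZVP in the gas phase (above the reactant as the data set optimised it on its own) of the methyl member lies 5.0 kcal/mol below that of the hydrogen member.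

Now we look at each saddle point, and we fix our terms: by bond order is meant the Wiberg bond order in the IAO basis, by charge the IAO charge, at B3LYP-D3(BJ)/def2-SVP on the data set's geometries. The change is on C7. The bond to ask about next is C7-H7, set against C9-H7. In the optimised structure, C9-H7 at the transition state of the hydrogen member, 1.23 Å, is shorter than C7-H7, 1.63 Å. For the other one, C7-H7 at the transition state of the methyl member, 1.65 Å, is longer than C9-H7, 1.22 Å. Next we set the carbon-carbon cleavage beside the hydrogen shift: at the transition state of the hydrogen member, C8-C9 is less advanced than C7-H7, and at the transition state of the hydrogen member, C9-H7 is further along than C8-C9. With the extra methyl group, at the transition state of the methyl member, C7-H7 is further along than C8-C9, and C9-H7 is further along than C8-C9 at the transition state of the methyl member. On position, the transition state is central in both members. Running down the ring, the two members are about the same in the C9-H7 distance, the C7-H7 distance, the C8-C9 distance, the charge on H7, the charge on C8 and the charge on C9, all at the transition state. That leaves the substituted carbon itself, where the charge on C7 at the transition state of the methyl member, 0.14 e, is more positive than that at the transition state of the hydrogen member, -0.02 e. Finally the two product sides: the reaction energy in electronic energy at B3LYP-D3/TZVP in the gas phase (between the molecules of the two sides, each as the data set optimised it on its own) for the hydrogen member, 25.0 kcal/mol, and that for the methyl member, 24.2 kcal/mol, are about the same.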